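The diene `CO[C:5]1=[CH:2]C[CH:1]=[CH:8]1` is a five-membered ring that carries a methoxy group on C5. C5 is joined to C2 and to C8, and C8 is joined to C1; one methylene group links C2 and C1 on the other side. The second partner, `[CH2:7]=[C:9](F)C=O`, has a fluorine atom and a formyl group on C9, while C7 is a plain methylene end.

Which bonds must change? C2-C9 forms and C1-C7 forms. C2-C5 drops to a single bond, C8-C1 drops to a single bond and C9-C7 drops to a single bond, while C5-C8 rises to a double bond. The reacting atoms form a ring of six atoms at the saddle point, which is endo and has the formyl group s-cis to the reacting C9-C7 double bond, and the product is `COC1=C[C@@H]2C[C@H]1[C@](F)(C=O)C2`.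

How high is this saddle point, and against what is its height counted? A convention comes before any number: energies are given in electronic energy at ωB97M-V/def2-TZVP//B3LYP-D3(BJ)/def2-SVP in the gas phase, unless something else is named, and a barrier is counted from the separated molecules.

What does that convention give for this step? The computed climb is a barrier of 13.0 kcal/mol in electronic energy above the separated molecules at ωB97M-V/def2-TZVP//B3LYP-D3(BJ)/def2-SVP in the gas phase.

What does the same saddle point cost when the two partners already lie side by side? Starting there, the calculation finds a barrier of 16.5 kcal/mol in electronic energy above the complex of the two partners at ωB97M-V/def2-TZVP//B3LYP-D3(BJ)/def2-SVP in the gas phase.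

How far apart do the two starting points lie at the level of the geometry itself? There, counted from the complex of the two partners the barrier in electronic energy at B3LYP-D3(BJ)/def2-SVP in the gas phase is 6.5 kcal/mol higher than counted from the separated molecules. The depth of the complex is no sharp number here: in a double-zeta basis close partners borrow each other's basis functions, and that lowers both the complex and the transition state by a few kcal/mol against the separated molecules.

What do other levels make of the same geometries? Side by side, with the saddle point and the minima on both sides kept as optimised at B3LYP-D3(BJ)/def2-SVP, the barrier in electronic energy above the separated molecules in the gas phase comes to 4.9 kcal/mol at B3LYP-D3(BJ)/def2-SVP, 14.3 kcal/mol at B3LYP/6-31G(d), 6.8 kcal/mol at PBE0-D3(BJ)/def2-TZVP and 13.0 kcal/mol at ωB97M-V/def2-TZVP.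

How does each of these stand against the level of the geometry? For one of them, set against B3LYP-D3(BJ)/def2-SVP, B3LYP/6-31G(d)//B3LYP-D3(BJ)/def2-SVP raises the barrier, counted from the separated molecules, by 9.4 kcal/mol, both in electronic energy in the gas phase.

And for another, set against B3LYP-D3(BJ)/def2-SVP, PBE0-D3(BJ)/def2-TZVP//B3LYP-D3(BJ)/def2-SVP raises the barrier, counted from the separated molecules, by 2.0 kcal/mol, both in electronic energy in the gas phase.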